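Start with the drawing and take nothing else on trust: `CCC[C:2]1=[CH:7][CH:8]=[CH:6][C@@:9]1(C)[CH:1]=O>>CCC[C:2]1=[C:9](C)[C@H:6]([CH:1]=O)[CH:8]=[CH:7]1`. What sits on the reacting atoms? In the reactant C9 is a ring carbon with four carbon neighbours: C2, C6, a methyl group and the formyl carbon C1. Its neighbour C2 carries the propyl group and stands in a double bond to C7. Its other neighbour C6 carries a hydrogen and stands in a double bond to C8. The ring has five carbons. C7 and C8 lie between C2 and C6. C1 is bonded to C9 and bears a hydrogen and the oxygen of the formyl group. Two drawn changes carry the step: C1-C9 breaks and the new bond C1-C6 forms. The drawing also asks for a shift of the double bonds: C9-C2 rises to a double bond and C8-C7 rises to a double bond, while C6-C8 drops to a single bond and C7-C2 drops to a single bond. On the right, C6 carries a hydrogen and the formyl group, and C9 keeps its methyl group. The step drawn here, read from left to right, is a [1,5]-sigmatropic shift of an acyl group around a cyclopentadiene ring.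

What could one foresee from this alone? The forecaster reasoned that the formyl group would be a favourable migrating group. The forecaster guessed a barrier from that. It reasoned that C1-C9 would lengthen while C1-C6 shortened in one smooth motion. That motion should pass through one transition state with no intermediate and no second stage. The forecaster concluded that neither bond would clearly lead. The transition state should then lie roughly midway, with both partial bonds of similar length.

Next, the terms of the calculation. Unless something else is named, barriers are counted from the minimum at the reactant end of the path and given in electronic energy, in the gas phase, at B3LYP-D3(BJ)/def2-SVP. By bond order is meant the Wiberg bond order in the IAO basis.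

How long are C1-C6 and C1-C9 at the start of the stretch? The point at 3% of the stretch of the path in which the bonds change has an electronic energy at B3LYP-D3(BJ)/def2-SVP in the gas phase of 3.0 kcal/mol above the minimum at the reactant end of the path, with 2.21 Å for C1-C6 (bond order 0.10), 1.57 Å for C1-C9 (0.86).

Where does the transition state lie between C1-C9 and C1-C6? The transition state lies at 40% of the stretch of the path in which the bonds change. The blind forecast that the transition state would be central holds: early or late is judged here by the bond orders: on average the two forming and breaking bonds have come 50% of their way at the transition state (early under 40%, late over 60%), which makes it central; the place on the way, in per cent of the stretch, is a second measure.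

And the sequence of the two bonds? The blind forecast that the two bonds would change together along the path holds: along the path C1-C9 and C1-C6 change together.

What does the halfway mark of each bond say? C1-C9 has made half of its change by 40% of the stretch of the path in which the bonds change, and C1-C6 has made half of its change by 41% of that stretch.

Now the profile as a whole. The blind forecast that the path would run in one stage holds: the path has a single stage.

How high is the climb to that saddle point? The calculation gives a barrier that comes to 15.0 kcal/mol above the minimum at the reactant end of the path, in electronic energy at ωB97M-V/def2-TZVP//B3LYP-D3(BJ)/def2-SVP in the gas phase. Beside it stands a barrier that comes to 14.3 kcal/mol above the minimum at the reactant end of the path, in electronic energy at B3LYP-D3(BJ)/def2-SVP in the gas phase. The blind forecast of 25.0 kcal/mol for the barrier in electronic energy above the minimum at the reactant end of the path at B3LYP-D3(BJ)/def2-SVP in the gas phase proved 10.7 kcal/mol too high.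

What remains of C1-C9 past the saddle point? The point at 75% of the stretch of the path in which the bonds change has an electronic energy at B3LYP-D3(BJ)/def2-SVP in the gas phase of 4.5 kcal/mol above the minimum at the reactant end of the path, with 1.58 Å for C1-C6 (bond order 0.86), 2.20 Å for C1-C9 (0.11). At 75% of that stretch the path is not yet at its end: the energy there lies 4.7 kcal/mol above the minimum at the product end of the path. The calculation finds a reaction energy of -0.2 kcal/mol between the minima at the two ends of the path, in electronic energy at B3LYP-D3(BJ)/def2-SVP in the gas phase.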